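`[CH:9]#[N+:3][CH2-:2].N#CC[CH:6]=[CH2:7]>>N#CC[C@@H:6]1[CH2:2][N:3]=[CH:9][CH2:7]1`

`[CH:9]#[N+:3][CH2-:2].COC(=O)O[CH:6]=[CH2:7]>>COC(=O)O[C@H:6]1[CH2:2][N:3]=[CH:9][CH2:7]1`

Read from left to right, both reactions drawn here are of one class: each is a 1,3-dipolar cycloaddition of a nitrile ylide to an alkene.

The same nitrile ylide enters both reactions: a chain of three atoms with a formal positive charge on N3, a formal negative charge on the methylene carbon C2, and a triple bond joining N3 to the terminal carbon C9, which carries one hydrogen. Both alkenes also share their reacting unit, the double bond C7-C6, in which C7 is an unsubstituted methylene end. Two bonds form in each reaction: C9-C7 joins the terminal carbon of the ylide to that methylene end, and C2-C6 joins the ylide's methylene carbon to the substituted alkene carbon. C7-C6 drops to a single bond. No bond is drawn as breaking. The one group that changes sits directly on C6, an atom that gains a bond. In the cyanomethyl member, C6 bears a methylene carrying a cyano group. In the methoxycarbonyloxy member, C6 bears an oxygen, and that oxygen is attached to a carbonyl carbon with a methoxy group. In each product, N3 is doubly bonded to C9 and singly bonded to C2. Each product is an uncharged five-membered ring of four carbons and one nitrogen, and its substituent stands on a ring carbon drawn as a stereocentre.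

The level and the medium stay the same throughout: B3LYP-D3(BJ)/def2-SVP, in the gas phase; both kinds of energy rest on the geometries computed at B3LYP-D3(BJ)/def2-SVP, and the harmonic frequencies are computed there too; the zero of both barriers is the separated molecules; two barriers that lie 1.0 kcal/mol or less apart count as too close to call; to get the zero-point-corrected energy, the harmonic vibrations' zero-point energy is added to the electronic energy. In electronic energy, the cyanomethyl member has a barrier of 3.2 kcal/mol and the methoxycarbonyloxy member one of 4.8 kcal/mol: the cyanomethyl member has the lower barrier, by 1.6 kcal/mol. The cyanomethyl member's barrier stands at 4.7 kcal/mol and the methoxycarbonyloxy member's at 6.2 kcal/mol in the zero-point-corrected energy; the gap is 1.5 kcal/mol, and the lower barrier is the cyanomethyl member's. The cyanomethyl member's barrier moves by +1.5 kcal/mol from electronic energy to the zero-point-corrected energy, the methoxycarbonyloxy member's by +1.4 kcal/mol; with its sign, as the methoxycarbonyloxy member's barrier less the cyanomethyl member's, the gap reads +1.6 kcal/mol and then +1.5 kcal/mol: a move of 0.1 kcal/mol. Over 84 counted pairs, made of 96 reactions of this class, 1.3 kcal/mol is the median size of a barrier's move and 0.1 kcal/mol that of a gap's; eight of ten gaps move by 0.3 kcal/mol or less; the order that is called in electronic energy, in 57 pairs, stands in the zero-point-corrected energy in 56, is turned round in none and is too close to call in 1; this pair is one of those counted. When a further pair of the class is taken up, the gap in the zero-point-corrected energy is estimated as the gap in electronic energy, plus or minus 0.3 kcal/mol in eight cases of ten; against a gap's 0.1 kcal/mol, a barrier's own median move is 1.3 kcal/mol: twice as much or more; how true the harmonic treatment is lies outside these numbers. Worked on this pair: a move of 0.1 kcal/mol, within the allowance of 0.3 kcal/mol; and the order stands: the lower barrier is the cyanomethyl member's in electronic energy and in the zero-point-corrected energy.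

How often such an estimate holds was counted on some computed cases of the class; for further cases it may hold less often.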